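Take the bonds to be made and broken in `C[C:9](=[O:6])[CH2:4][C:2]#N>>C[C:9]([O:6][C:2]#N)=[CH2:4]`. O6-C2 forms. C4-C2 breaks. What is called its class here: steps of two public data sets, computed anew, whose bonds form, break and change in order between the same elements and in the same pattern as this one's. The molecule on the left is a small open-chain ketone with a cyano group on the carbon next to the carbonyl. C9 is the carbonyl carbon: it bears a methyl group, is double-bonded to O6 and singly bonded to C4. O6 has no other partner in this molecule, and it bears no hydrogen. C4 is a methylene carbon with two hydrogens, joined to both C9 and C2. C2 is the carbon of the cyano group; its remaining bonds make up the triple bond to a nitrogen that has no label, and that triple bond stands unchanged on both sides of the reaction. No hydrogen changes its place in this step: the two on C4 stay on C4, and the three of the methyl group stay on their carbon. The carbon C2 keeps its nitrogen throughout and exchanges one single-bond partner for another. Two further bonds change order as drawn. C9-C4 rises to a double bond, and C9-O6 drops to a single bond. At the saddle point the reacting atoms C2, C4, C9 and O6 form a ring of four atoms. The product is an enol cyanate: O6 now links C9 to the cyano carbon C2, and C4 is now a methylene end, double-bonded to C9, which bears the methyl group as before. Electronic energies in the gas phase, barriers from the minimum at the reactant end of the path; both levels on geometries from B3LYP-D3(BJ)/def2-SVP. From B3LYP/def2-SVP to B3LYP-D3(BJ)/def2-SVP this step's barrier goes from 83.7 kcal/mol to 84.0 kcal/mol: by +0.3 kcal/mol. Over 241 steps of the class, computed alike, that change has a median of +0.3 kcal/mol; its middle eight tenths run from -0.4 kcal/mol to +0.7 kcal/mol: this step lies inside that span. The class's median move, +0.3 kcal/mol, is small: what counts on a next step of this class computed alike is the allowance: the barrier at B3LYP/def2-SVP with the median added came within 0.7 kcal/mol of the barrier at B3LYP-D3(BJ)/def2-SVP in eight of ten or more of these steps. On this step itself 83.7 kcal/mol with the median added gives 84.0 kcal/mol, 0.0 kcal/mol from the 84.0 kcal/mol at B3LYP-D3(BJ)/def2-SVP: within that allowance; without the median added the miss is 0.3 kcal/mol; this step is one of the 241 steps counted.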